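`CC[N:7]=[N+:9]=[N-:5].CS(=O)(=O)[C:8](C)=[CH2:6]`

Study note, azide plus alkene. The ethyl group sits on N7 of ethyl azide `CC[N:7]=[N+:9]=[N-:5]`, and the chain runs on through N9, which has the formal plus charge, to N5, which has the formal minus charge and carries no substituent. The alkene `CS(=O)(=O)[C:8](C)=[CH2:6]` has its double bond between C8 and C6. C8 carries a methyl group and a methylsulfonyl group, with the sulfur attached directly to it. C6 is a methylene end, with two hydrogens and no other group.

The two ends of the azide add across that double bond. N7-C8 forms between the ethyl-bearing nitrogen and the substituted carbon, and N5-C6 forms between the unsubstituted nitrogen and the methylene end. In the same step, N7-N9 drops to a single bond and C8-C6 drops to a single bond. As drawn, no bond breaks. The product `CC[N:7]1[N:9]=[N:5][CH2:6][C@@:8]1(C)S(C)(=O)=O` has a new ring of five atoms, closed through N7, N9, N5, C6 and C8, and it has no formal charges. C8 is now a ring carbon bearing the methyl and methylsulfonyl groups, and N7 is a ring nitrogen bearing the ethyl group.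

A card (the numbers of one class's reactions, counted together) of this reaction's class rests on 31 reactions that we have computed ourselves; each is, as drawn, a 1,3-dipolar cycloaddition of an azide to an alkene; these reactions all pair an azide with 1,1-dicyanoethene or a 1,1-disubstituted alkene; where a reaction has more than one path, the card counts the one that bonds the substituted carbon of the alkene to the substituted nitrogen of the azide. A barrier counts from the separated molecules; all energies are electronic, at ωB97M-V/def2-TZVP//B3LYP-D3(BJ)/def2-SVP in the gas phase. The card's median barrier is 17.8 kcal/mol, and eight of ten of its barriers lie between 16.0 kcal/mol and 20.4 kcal/mol. Estimating each member by the median of all the others gives a mean absolute error of 1.3 kcal/mol, and 77% of the members come out within two kcal/mol. The card's estimate for this reaction, made without it, comes to 17.8 kcal/mol. The barrier that the calculation finds for this reaction is 15.3 kcal/mol. Of the card's barriers eight in ten fill a range, and this one lies under its lower end. The estimate came out 2.5 kcal/mol too high, a miss larger than the card's mean error of 1.3 kcal/mol. At the saddle point, N7-C8 measures 2.17 Å to 2.32 Å in eight of ten of the card's reactions, 2.21 Å by the card's estimate and 2.13 Å in the calculation; N5-C6 measures 1.88 Å to 2.10 Å in eight of ten of the card's reactions, 2.02 Å by the card's estimate and 2.02 Å in the calculation. Which of the two forming bonds is the longer, the estimate has right: N7-C8.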